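Look at what sits on the reacting atoms in `CO[C:9]([CH:5]=[CH2:8])=[CH2:7].C1CC1[C:3](C1CC1)=[S:6]>>CO[C:9]1=[CH:5][CH2:8][C:3](C2CC2)(C2CC2)[S:6][CH2:7]1`. On the left you have a chain of four carbons, C8, C5, C9 and C7, with a double bond from C8 to C5 and another from C9 to C7. C9 carries a methoxy group, C5 carries one hydrogen, and C8 and C7 are methylene ends. In the other starting molecule, C3 is double-bonded to S6 and carries two cyclopropyl groups.

What has to change between the two sides of the drawing? C8-C3 forms and C7-S6 forms, so two new bonds tie the molecules to each other. The product is a six-membered ring with one sulfur atom in it. C5-C9 rises to a double bond. C8-C5 drops to a single bond, C9-C7 drops to a single bond, and C3-S6 drops to a single bond. The methoxy group stays on C9, and both cyclopropyl groups stay on C3.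

The step drawn here, read from left to right, is a hetero-Diels-Alder reaction of a diene with a thiocarbonyl compound.

The saddle point and the minima on both sides were optimised at B3LYP-D3(BJ)/def2-SVP, in the gas phase, and every other level you meet here is a single point on those geometries. So what are your open questions? What does going to each other level do to the barrier of this step? How high is the barrier at each of them? And what becomes of the reaction energy?

Here the level is B3LYP-D3(BJ)/def2-SVP in the gas phase, energies are told in electronic energy and a barrier is measured from the separated molecules, save where something else is named.

Start with the shifts, one level after another, counted from the geometry's own level. Take the level whose name begins the same way: in electronic energy in the gas phase, the change from B3LYP-D3(BJ)/def2-SVP to B3LYP/6-31G(d)//B3LYP-D3(BJ)/def2-SVP raises the barrier, counted from the separated molecules, by 13.1 kcal/mol. Then come the two levels that share a basis set. For one of that pair, in electronic energy in the gas phase, the change from B3LYP-D3(BJ)/def2-SVP to M06-2X/def2-TZVP//B3LYP-D3(BJ)/def2-SVP raises the barrier, counted from the separated molecules, by 6.4 kcal/mol. For the other, in electronic energy in the gas phase, the change from B3LYP-D3(BJ)/def2-SVP to ωB97M-V/def2-TZVP//B3LYP-D3(BJ)/def2-SVP raises the barrier, counted from the separated molecules, by 6.7 kcal/mol.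

And the barriers themselves, in the same order? Level after level on the same structures (the saddle point and the minima on both sides, from B3LYP-D3(BJ)/def2-SVP), the barrier in electronic energy above the separated molecules in the gas phase reads 11.8 kcal/mol at B3LYP-D3(BJ)/def2-SVP, 24.9 kcal/mol at B3LYP/6-31G(d), 18.2 kcal/mol at M06-2X/def2-TZVP and 18.5 kcal/mol at ωB97M-V/def2-TZVP.

Now turn to the far end of the path. Where does the product lie relative to the two starting molecules? At the geometry's own level you get a reaction energy that comes to -27.3 kcal/mol between the separate, relaxed molecules of the two sides, in electronic energy at B3LYP-D3(BJ)/def2-SVP in the gas phase. Next comes a reaction energy that comes to -15.2 kcal/mol between the separate, relaxed molecules of the two sides, in electronic energy at B3LYP/6-31G(d)//B3LYP-D3(BJ)/def2-SVP in the gas phase. Then you have a reaction energy that comes to -28.5 kcal/mol between the separate, relaxed molecules of the two sides, in electronic energy at M06-2X/def2-TZVP//B3LYP-D3(BJ)/def2-SVP in the gas phase. The list closes with a reaction energy that comes to -31.0 kcal/mol between the separate, relaxed molecules of the two sides, in electronic energy at ωB97M-V/def2-TZVP//B3LYP-D3(BJ)/def2-SVP in the gas phase.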